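Start at the reacting atoms in `C/[CH:4]=[C:9](/C)N.N[CH2:8][CH:5]=O>>C[C@@H:4]([CH:5]=O)[C@:9](C)(N)[CH2:8]N`: C9 carries a methyl group and an amino group, C4 a methyl group and one hydrogen, C8 an amino group and two hydrogens, and C5 the aldehyde oxygen and one hydrogen. The bonds that change in this step: two carbon-carbon bonds form, a carbon-carbon bond breaks and a carbon-carbon double bond becomes a single bond; the members of its class, steps that start from two molecules, drawn from a public data set and recomputed here, share this pattern. The class takes in which changing bonds share an atom and leaves out all else in a structure; in size the members go up to 10 non-hydrogen atoms.

One molecule is an enamine: a four-carbon chain with C9-C4 as the double bond in its middle, drawn with the two methyl groups trans across that bond. The other is aminoacetaldehyde, two carbons long, whose one carbon-carbon bond is C8-C5. Note to self: the bond that breaks sits in the aldehyde molecule, and C8-C5 breaks. C8-C9 forms, joining the methylene end to the amino-bearing carbon of the enamine. C5-C4 forms, joining the aldehyde carbon to the enamine carbon with the hydrogen on it. C9-C4 drops to a single bond. At the saddle point C4, C5, C8 and C9 make up a ring of four atoms. New in the product: C4 now bears a formyl group and C9 an aminomethyl group, C9 holds no hydrogen, and both carbons are drawn as stereocentres.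

In this class two molecules meet at the saddle point; its barriers here are measured from the separated molecules, at B3LYP-D3(BJ)/def2-SVP, on that level's own geometries and harmonic frequencies, each gas ideal at 1 atm, 298.15 K. To the electronic barrier are added the changes in zero-point energy and thermal enthalpy and the entropy term, which is minus the temperature times the change in entropy. This step's barrier: 39.1 kcal/mol in electronic energy, 54.7 kcal/mol in free energy; the correction is +15.6 kcal/mol. At the saddle point the two partners travel and tumble as one body; the free motion that is lost shows in the entropy term, +15.3 kcal/mol by itself. Over 186 counted steps of the class: a median correction of +13.8 kcal/mol, +12.2 kcal/mol to +15.2 kcal/mol for four in five; this step's correction lies over that range. The rule to carry over: electronic barrier plus 13.8 kcal/mol gives the barrier in free energy, within 1.6 kcal/mol for at least four in five counted steps. 39.1 kcal/mol plus 13.8 kcal/mol makes 52.9 kcal/mol; computed: 54.7 kcal/mol; the gap, 1.8 kcal/mol, lies outside the margin. With the geometries unchanged, a better level, ωB97M-V/def2-TZVP, gives this step an electronic barrier of 48.0 kcal/mol.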